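`O=[C:4]=[CH2:1].[H]/N=[C:7](/N(C)O)[OH:5]`

The bonds to be made and broken are named by the labelled atoms C1, C4, C7 and O5 in the reaction `O=[C:4]=[CH2:1].[H]/N=[C:7](/N(C)O)[OH:5]>>[H]/N=[C:7](/N(C)O)[CH2:1][C:4](=O)[OH:5]`. What changes in this step is this: a carbon-carbon bond forms, a carbon-oxygen bond forms, a carbon-oxygen bond breaks and a carbon-carbon double bond becomes a single bond; the class of this step holds steps that start from two molecules, taken from a public data set and computed anew, that share one pattern of such changes with it. The sorting looks at the changing bonds and at which of them share an atom, at nothing beyond in the molecules; the members hold up to 10 non-hydrogen atoms. The first molecule, `[CH2:1]=[C:4]=O`, is ketene: C1 is its methylene end, with two hydrogens, and C4 is its central carbon, which stands between C1 and a doubly bonded oxygen. The second molecule, `[H]/N=[C:7](\[OH:5])N(C)O`, has one carbon, C7, with three substituents: an imine nitrogen bearing hydrogen, the hydroxyl oxygen O5, and a nitrogen bearing a methyl group and a hydroxyl group. C1-C7 forms between the methylene end of ketene and that carbon. C4-O5 forms between the central carbon of ketene and the hydroxyl oxygen, and C7-O5 breaks, with O5 keeping its hydrogen. C1-C4 drops to a single bond. At the saddle point the reacting atoms C1, C4, O5 and C7 form a ring of four atoms. In the product, `[H]/N=[C:7](\[CH2:1][C:4](=O)[OH:5])N(C)O`, C7 bears the methylene carbon C1 in the place of O5, and C4 is the carbon of a carboxylic acid group, with O5 as its hydroxyl oxygen. Electronic energies in the gas phase, barriers from the separated molecules; both levels on geometries from B3LYP-D3(BJ)/def2-SVP. From B3LYP-D3(BJ)/def2-SVP to ωB97M-V/def2-TZVP this step's barrier goes from 50.3 kcal/mol to 49.9 kcal/mol: by -0.4 kcal/mol. In its class, 179 steps computed alike, the same change comes to +5.3 kcal/mol in the median and to between +2.7 kcal/mol and +9.2 kcal/mol in eight of ten: this step lies under the lower end of that span. Take the barrier at B3LYP-D3(BJ)/def2-SVP of a next step computed alike and add the median of its class; the barrier at ωB97M-V/def2-TZVP should lie within 3.9 kcal/mol of that: in the class itself that held for eight of ten or more of the steps. Left as it stands, this step's 50.3 kcal/mol at B3LYP-D3(BJ)/def2-SVP lies 0.4 kcal/mol from its barrier at ωB97M-V/def2-TZVP; once the median is added the distance is 5.7 kcal/mol (the sum: 55.6 kcal/mol): outside the allowance; for this one step adding the median widens the miss. This step belongs to the 179 steps counted.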